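Which bonds have to be made here, and which have to be broken? Read them off the step as drawn: `CC[C:4]#[N+:5][N-:2][CH:1]=[CH2:9]>>CC[C:4]1=[N:5][N:2]=[CH:1][CH2:9]1`.

The step drawn here, read from left to right, is a 1,5-electrocyclisation of an N-vinyl nitrile imine.

Start on the left. What is the reactant? It is an open chain of five heavy atoms, C4, N5, N2, C1 and C9, with an ethyl group on C4. C4 and N5 share a triple bond. N5 carries a formal positive charge, and its neighbour N2 carries a formal negative charge. N2 is joined by a single bond to C1, and C1 by a double bond to C9: that pair is the vinyl group on N2. C1 bears one hydrogen and C9 bears two.

Which bond has to be made? There is one: C4-C9 forms, and it joins the two ends of the chain. Which bond has to be broken? None: every pair of atoms bonded on the left is still bonded on the right. The remaining changes are changes of order between atoms already joined. C4-N5 drops to a double bond. C1-C9 drops to a single bond. N2-C1 rises to a double bond. N2-N5 is drawn as a single bond on both sides of the arrow.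

What stands on the right, then? A neutral five-membered ring with two adjacent nitrogens, closed by the new C4-C9 bond, and the formal charges are gone from the drawing. C4 bears the ethyl group, C1 bears its one hydrogen, and C9 is a ring methylene between them.

B3LYP-D3(BJ)/def2-SVP, gas phase, for energies, geometries and harmonic frequencies alike; in this class one molecule passes through the saddle point, and both barriers count from the reactant at its lowest located minimum. Zero-point energy is what a molecule's vibrations keep at absolute zero; a barrier takes in its change from starting point to saddle point. This reaction's barrier: 17.8 kcal/mol in electronic energy, 17.1 kcal/mol with zero-point energy; the correction is -0.7 kcal/mol. 99 reactions counted for the class: a median correction of -0.7 kcal/mol, four in five between -0.8 kcal/mol and -0.5 kcal/mol. Taking 0.7 kcal/mol off the electronic barrier of each of these reactions gave the one with zero-point energy to within 0.2 kcal/mol in at least four cases in five: the margin to keep. Here: 17.8 kcal/mol less 0.7 kcal/mol leaves 17.1 kcal/mol, against 17.1 kcal/mol computed: 0.0 kcal/mol apart, inside the margin.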